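Problem. A methoxy group changes its place on a three-carbon allyl frame: `C[O:1][C@H:9](N)[CH:6]=[CH2:8]>>C[O:1][CH2:8]/[CH:6]=[CH:9]/N`. How high is the barrier, and which of the two carbon-oxygen bonds, C9-O1 or C8-O1, is further along at the transition state? The convention for the answer: the level is B3LYP-D3/TZVP in the gas phase and the energies are given in electronic energy, unless something else is named; a barrier is counted from the reactant as the data set optimised it on its own. Bond orders and charges are ours, at B3LYP-D3(BJ)/def2-SVP on the geometries of the RGD1 data set; the energies are that set's own, at B3LYP-D3/TZVP; the set assigned the saddle point to this reaction with a trained classifier, and it reports no path followed from it at a DFT level.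

Solution. Read the drawn structures side by side. In the reactant `[CH2:8]=[CH:6][C@@H:9](N)[O:1]C` the oxygen O1 sits on C9, the carbon that also bears the amino group, and next to C9 stands a vinyl group made of C6 and C8. In the product `C[O:1][CH2:8]/[CH:6]=[CH:9]/N` the oxygen O1 sits on C8, and the double bond stands next to the amino carbon. That fixes the bookkeeping. C9-O1 breaks. C8-O1 forms. C6-C8 drops to a single bond. C9-C6 rises to a double bond. The reacting atoms O1, C9, C6 and C8 make a ring of four atoms at the transition state, and nothing leaves the molecule.

What kind of transition state is this? The forecaster reasoned that a tidy closed-shell shift of this kind is electronically disfavoured. It pictured a strongly polarised arrangement, with negative charge expected on the oxygen and positive charge expected on the carbon frame and the nitrogen. The forecaster argued that the nitrogen lone pair should take up charge developing at C9, so that the oxygen should let go of C9 with help. The barrier was expected to come down for that reason, though the forecaster thought that the lack of any surrounding medium would keep part of it. The forecaster judged that the product should lie below the reactant and that the transition state should therefore come somewhat early. From this it expected C9-O1 to be stretched but not gone, and it expected C8-O1 to be fairly long still.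

Now the energies. The calculation gives a 47.3 kcal/mol barrier in electronic energy at B3LYP-D3/TZVP in the gas phase (above the reactant as the data set optimised it on its own). On the barrier: the blind forecast of 32.0 kcal/mol for the barrier in electronic energy at B3LYP-D3/TZVP in the gas phase (above the reactant as the data set optimised it on its own) came out 15.3 kcal/mol too low. For the balance of the two sides the calculation gives a reaction energy in electronic energy at B3LYP-D3/TZVP in the gas phase (between the molecules of the two sides, each as the data set optimised it on its own) that comes to -1.5 kcal/mol. For the way back it gives a reverse barrier in electronic energy at B3LYP-D3/TZVP in the gas phase (above the product as the data set optimised it on its own) that comes to 48.8 kcal/mol.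

Next the geometry around the oxygen. The calculated saddle point shows lengths of 2.30 Å for C8-O1 and 2.40 Å for C9-O1 at the transition state. On the forming bond: the forecast of 2.35 Å for C8-O1 came out 0.05 Å too long, which counts as a hit. On the breaking bond: the forecast of 2.05 Å for C9-O1 came out 0.35 Å too short.

How far has each bond come? A word on the measures used: charges are IAO charges and bond orders are Wiberg bond orders in the IAO basis, at B3LYP-D3(BJ)/def2-SVP on the data set's geometries. The calculation gives a C9-O1 bond order of 0.25 at the transition state and a C8-O1 bond order of 0.32. As shares of the whole change: C9-O1 stands at 75% of its change in bond order, and C8-O1 stands at 32% of its change in bond order. On the average of the two: the two forming and breaking bonds have made 54% of their change in bond order on average, and the saddle point is central. The carbon frame shows a C6-C8 bond order of 1.58 at the transition state and a C9-C6 bond order of 1.32. Where does the charge sit? The calculation gives a charge of -0.62 e on O1, next to a charge of 0.10 e on C9 and a charge of -0.15 e on C8.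

Answer: a barrier of 47.3 kcal/mol in electronic energy at B3LYP-D3/TZVP in the gas phase (above the reactant as the data set optimised it on its own); C9-O1 further along than C8-O1 at the transition state.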